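`C[Si](C)(C)O[C:4]1=[CH:5][C@@H:2](C)[S:1](=O)(=O)[CH2:6]1>>C[Si](C)(C)O[C:4](/[CH:5]=[CH:2]/C)=[CH2:6].O=[S:1]=O`

`C[C@H:2]1[CH:5]=[C:4](c2cccc(C#N)c2)[CH2:6][S:1]1(=O)=O>>C/[CH:2]=[CH:5]/[C:4](c1cccc(C#N)c1)=[CH2:6].O=[S:1]=O`

The two reactions shown share their class: either one, taken from left to right as drawn, is a cheletropic loss of sulfur dioxide from a 3-sulfolene to a diene.

The trimethylsiloxy member and the 3-cyanophenyl member share the same core on the left-hand side: a five-membered ring of one sulfur and four carbons, with two oxygens on the sulfur, one carbon-carbon double bond and a methyl group. Reading round that ring, S1 is bonded to C2 and C6, C2 carries the methyl group, and C5-C4 is the double bond. The right-hand side of each reaction holds two separate molecules. One is sulfur dioxide, made up of S1 and its two oxygens. The other is an open-chain diene running C2, C5, C4, C6, with the methyl group on C2 and a methylene end at C6. Two bonds are gone on the right: C2-S1 and C6-S1. C2-C5 rises to a double bond, C4-C6 rises to a double bond, and C5-C4 drops to a single bond. The one group changed between the members stands on C4. The trimethylsiloxy member has a trimethylsiloxy group, joined to C4 through its oxygen. The 3-cyanophenyl member has a 3-cyanophenyl group, joined to C4 through a ring carbon. On the left-hand side, C4 is a ring carbon of the double bond; on the right-hand side, it is an inner carbon of the diene. On each side, then, the group stands directly on an atom whose bonds change.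

For both members the reaction energy is taken between the separate, relaxed molecules of the two sides, right-hand side less left-hand side; the four numbers rest on the structures optimised in the gas phase; the four reaction energies are electronic energies, computed at B3LYP-D3(BJ)/def2-SVP; which member has the lower, that is the more negative, reaction energy is said only for differences above 1.0 kcal/mol.

For the reaction energy in the gas phase the calculation returns 8.6 kcal/mol for the trimethylsiloxy member and 9.2 kcal/mol for the 3-cyanophenyl member; the two differ by 0.6 kcal/mol: too close to call.

In a conductor-like polarizable continuum model of acetonitrile the reaction energy of the trimethylsiloxy member is 11.0 kcal/mol and that of the 3-cyanophenyl member 13.5 kcal/mol: a difference of 2.5 kcal/mol, and the trimethylsiloxy member lies lower.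

On paper, the 3-cyanophenyl member's reaction forwards and the trimethylsiloxy member's backwards add up to an exchange, whose energy is the 3-cyanophenyl member's reaction energy less the trimethylsiloxy member's.

On going from the gas phase to the conductor-like model of acetonitrile the reaction energy of the trimethylsiloxy member shifts by +2.4 kcal/mol, the one of the 3-cyanophenyl member by +4.3 kcal/mol; the difference reads +0.6 kcal/mol in the gas phase and +2.5 kcal/mol in the conductor-like model of acetonitrile and so changes by 1.9 kcal/mol.

Within the class (406 counted pairs from 286 reactions), a pair's difference changes by a median of 0.5 kcal/mol, against 3.1 kcal/mol for a reaction energy alone, both as sizes; in eight pairs out of ten the change is 1.0 kcal/mol or less; a lower member can be named in the gas phase in 299 pairs: in the conductor-like model of acetonitrile the same member is lower in 286, the other in none, and the call is too close in 13; this pair is one of the pairs counted for the class.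

Given a further pair from this class, the difference in the conductor-like model of acetonitrile can be put equal to the one in the gas phase, a rule that is off by 1.0 kcal/mol or less eight times out of ten; the lower member stays the lower in 286 of 299 pairs that can be ranked; single reaction energies are shifted at least twice as much, 3.1 kcal/mol against 0.5 kcal/mol in the median; the counts compare one setting with the other and give no verdict on the continuum model.

This pair: a change of 1.9 kcal/mol in the difference, outside the 1.0 kcal/mol that covers eight pairs in ten; the call is too close in the gas phase; in the conductor-like model of acetonitrile the lower reaction energy belongs to the trimethylsiloxy member.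

How often such an estimate holds was counted on some computed cases of the class; for further cases it may hold less often.

The gas-phase reaction energies are better taken from ωB97M-V/def2-TZVP, which on the same geometries gives +16.6 kcal/mol for the trimethylsiloxy member and +17.2 kcal/mol for the 3-cyanophenyl member.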